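Question: for the fragmentation `N#[C:7][CH2:6][NH:2][N:5]=O>>[NH:2]=[CH2:6].N#[C:7][N:5]=O`, how high is the barrier at each of the levels applied to it, and how does the number move when the level changes?

Answer. The bonds change in a ring of four atoms at the saddle point, made up of N2, N5, C7 and C6. In the reactant `N#[C:7][CH2:6][NH:2][N:5]=O` the methylene carbon C6 carries the cyano carbon C7 on one side and the amine nitrogen N2 on the other, and N2 in turn carries the nitroso nitrogen N5. The cyano group moves over to the nitroso nitrogen: N5-C7 forms, C6-C7 breaks and N2-N5 breaks. What remains of the middle of the chain is C6-N2, which rises to a double bond. The products are the imine `C=N` and the nitrosyl cyanide `N#CN=O`.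

The saddle point and the minima on both sides of it were optimised at B3LYP-D3(BJ)/def2-SVP in the gas phase; each other level is a single point on those geometries. Two questions are open. What does the climb to the four-membered ring cost at each level? How does the energy of the two fragments stand against that of the reactant?

A word on convention comes before any energy: unless something else is named, an energy here is an electronic energy at B3LYP-D3(BJ)/def2-SVP in the gas phase, and a barrier is counted from the minimum at the reactant end of the path. As for the climb, on the geometries optimised at B3LYP-D3(BJ)/def2-SVP, the saddle point's and those of the minima on both sides, the barrier in electronic energy above the minimum at the reactant end of the path in the gas phase comes to 67.7 kcal/mol at B3LYP-D3(BJ)/def2-SVP, 68.4 kcal/mol at B3LYP/def2-SVP, 70.8 kcal/mol at M06-2X/def2-TZVP and 69.8 kcal/mol at ωB97M-V/def2-TZVP.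

Next the balance between the two ends of the path. At the geometry's own level the calculation finds a reaction energy of 44.4 kcal/mol in electronic energy between the minima at the two ends of the path at B3LYP-D3(BJ)/def2-SVP in the gas phase. With the dispersion term left out there is a reaction energy of 44.2 kcal/mol in electronic energy between the minima at the two ends of the path at B3LYP/def2-SVP//B3LYP-D3(BJ)/def2-SVP in the gas phase. The third level yields a reaction energy of 43.0 kcal/mol in electronic energy between the minima at the two ends of the path at M06-2X/def2-TZVP//B3LYP-D3(BJ)/def2-SVP in the gas phase. The fourth level returns a reaction energy of 42.8 kcal/mol in electronic energy between the minima at the two ends of the path at ωB97M-V/def2-TZVP//B3LYP-D3(BJ)/def2-SVP in the gas phase.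

Now the shifts of the barrier against the geometry's own level, in the same order of levels. Concerning the dispersion term, at B3LYP-D3(BJ)/def2-SVP, in electronic energy, the D3(BJ) dispersion term moves the barrier, counted from the minimum at the reactant end of the path, by 0.7 kcal/mol, which counts as about the same. Going from B3LYP-D3(BJ)/def2-SVP to M06-2X/def2-TZVP//B3LYP-D3(BJ)/def2-SVP, in electronic energy in the gas phase, raises the barrier, counted from the minimum at the reactant end of the path, by 3.1 kcal/mol. Going from B3LYP-D3(BJ)/def2-SVP to ωB97M-V/def2-TZVP//B3LYP-D3(BJ)/def2-SVP, in electronic energy in the gas phase, raises the barrier, counted from the minimum at the reactant end of the path, by 2.1 kcal/mol.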